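Start with the groups on the reacting atoms, read off `C[C@H:9]1[CH:5]=[C:4](c2ccc(F)cc2)[CH2:8][S:7]1(=O)=O>>C/[CH:9]=[CH:5]\[C:4](c1ccc(F)cc1)=[CH2:8].O=[S:7]=O`. C9 carries a methyl group and one hydrogen and is the drawn stereocentre; its ring neighbours are S7 and C5. C5 carries one hydrogen. C4 carries the para-fluorophenyl group, so the aryl ring hangs directly off an alkene carbon. C8 is a plain methylene with two hydrogens, sitting between C4 and S7. S7 is the sulfone sulfur with its two oxygens, and its two carbon neighbours differ: C9 has the methyl group, C8 has none.

The step drawn here, read from left to right, is a cheletropic loss of sulfur dioxide from a 3-sulfolene to a diene.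

Ring check: S7, C9, C5, C4 and C8 make up a five-membered ring, and its one drawn double bond lies between C5 and C4.

Now the bond changes. Two bonds break, C9-S7 and C8-S7, and S7 leaves with its two oxygens as `O=S=O`. Three carbon-carbon bonds change order along the chain of four carbons: C9-C5 rises to a double bond, C4-C8 rises to a double bond, and C5-C4 drops to a single bond.

What is new in the open-chain diene `[CH2:8]=[C:4](/[CH:5]=[CH:9]\C)c1ccc(F)cc1`: C8 is now a terminal methylene on C4, and C9 is an alkene carbon bearing its methyl group and one hydrogen, with that methyl group drawn cis to C4 across C9-C5. The stereocentre at C9 is gone, and the aryl ring is the one ring left in the organic product.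

Both barriers are electronic energies in the gas phase, counted from the reactant at its lowest located minimum, on geometries from B3LYP-D3(BJ)/def2-SVP. Between M06-2X/def2-TZVP and ωB97M-V/def2-TZVP this step's barrier moves by +2.0 kcal/mol: from 36.3 kcal/mol to 38.3 kcal/mol. The 477 steps of its class computed alike show +2.1 kcal/mol in the median for that change, eight of ten between +1.7 kcal/mol and +2.7 kcal/mol: this step lies inside that span. Add the class's median to a barrier at M06-2X/def2-TZVP: in eight of ten or more of these steps the sum lay within 0.6 kcal/mol of the barrier at ωB97M-V/def2-TZVP; on a next step of the class allow for as much. This step's own sum, 38.4 kcal/mol, misses its barrier at ωB97M-V/def2-TZVP by 0.1 kcal/mol: within the allowance.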